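`O=C(C(F)(F)F)/[CH:5]=[S+:1]/[O-:9].COC(=O)C[C:6]#[CH:8]`

We have two bonds to make, C5-C6 and O9-C8, and we read them off the board: `O=C(C(F)(F)F)/[CH:5]=[S+:1]/[O-:9].COC(=O)C[C:6]#[CH:8]>>COC(=O)C[C:6]1=[CH:8][O:9][S:1][C@@H:5]1C(=O)C(F)(F)F`. As drawn, from left to right, this step is a 1,3-dipolar cycloaddition of a sulfine (a thiocarbonyl oxide) to an alkyne. This sulfine has two forms, and this step starts from the one with the larger group on carbon across from the oxygen; its barrier and reaction energy count from that form alone.

Let us walk round the atoms. In the sulfine, C5 carries a hydrogen and the carbonyl group with the trifluoromethyl group on it, and a double bond joins C5 to S1. S1 holds the positive formal charge and is bonded to O9, which holds the negative one. In the alkyne, C8 is the terminal carbon with its hydrogen, and C6 carries the methylene group that leads to the ester group. As drawn, C6-C8 goes from a triple bond to a double bond, and C5-S1 drops to a single bond. S1-O9 is drawn single on both sides. C5 is joined to C6 and O9 to C8, so a five-membered ring closes, running C5, S1, O9, C8, C6 and back to C5, and the drawing of the product carries no formal charges. The carbonyl group on C5 and the ester group take no part in the drawn bond changes.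

We want numbers now, and a convention goes with them: energies are given in electronic energy at B3LYP-D3(BJ)/def2-SVP in the gas phase and a barrier is counted from the complex of the two partners, unless something else is named. Alongside it, bond orders are Wiberg bond orders in the IAO basis and charges are IAO charges. Along the path we watch two pairs of atoms, C5 with C6 and O9 with C8. In the calculation, at 2% of the stretch of the path in which the bonds change, the electronic energy at B3LYP-D3(BJ)/def2-SVP in the gas phase is 9.1 kcal/mol above the complex of the two partners, with C5-C6 at 2.70 Å (bond order 0.05), O9-C8 at 2.42 Å (0.07).

Where does the transition state lie? The transition state comes at 39% of the stretch of the path in which the bonds change. At that saddle point the reacting atoms form a ring of five atoms, and the shape is s-trans: the non-reacting carbonyl group on C5 has its oxygen on the side of its bond to C5 away from the double bond C5-S1.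

How high is the transition state? The calculation gives a 20.3 kcal/mol barrier in electronic energy above the complex of the two partners at B3LYP-D3(BJ)/def2-SVP in the gas phase. Beside it stands a 29.0 kcal/mol barrier in electronic energy above the complex of the two partners at ωB97M-V/def2-TZVP//B3LYP-D3(BJ)/def2-SVP in the gas phase.

How far have the two forming bonds come at the saddle point? The two forming bonds have made 33% of their change in bond order at the transition state, on average: by that measure (under 40% early, over 60% late) it is early; where it lies on the way, in per cent of the stretch, is another measure. Along the path the bonds change in one stage.

Past the saddle point we go back to C5 with C6 and O9 with C8: at 76% of the stretch of the path in which the bonds change, the electronic energy at B3LYP-D3(BJ)/def2-SVP in the gas phase is 11.8 kcal/mol below the complex of the two partners, with C5-C6 at 1.90 Å (bond order 0.79), O9-C8 at 1.56 Å (0.92). At 76% of that stretch the path is not yet at its end: the energy there lies 41.7 kcal/mol above the minimum at the product end of the path. For the step as a whole we have a reaction energy of -53.5 kcal/mol in electronic energy between the minima at the two ends of the path at B3LYP-D3(BJ)/def2-SVP in the gas phase. A basis as small as def2-SVP describes oxidised sulfur poorly. B3LYP-D3(BJ)/def2-SVP puts this step's reaction energy too low: on the same geometries ωB97M-V/def2-TZVP gives -46.0 kcal/mol.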